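I look at the drawing of the isopropyl member: `C/[CH:5]=[CH:6]\OC(F)(F)F.CC(C)[C:7](=[O:9])[O:3][OH:1]>>C[C@@H:5]1[C@H:6](OC(F)(F)F)[O:1]1.CC(C)[C:7]([OH:9])=[O:3]`. The alkene is `C/[CH:5]=[CH:6]\OC(F)(F)F` and the peracid is `CC(C)[C:7](=[O:9])[O:3][OH:1]`. The 4-chlorophenyl member keeps this alkene and has `[O:9]=[C:7]([O:3][OH:1])c1ccc(Cl)cc1` as its peracid. C5 carries a methyl group. C6 carries the trifluoromethoxy group. O1 stands at the end of the peroxide and holds H1. O3 joins O1 to C7, and O9 is the carbonyl oxygen on C7.

Now the bonds. C5-O1 and C6-O1 form and close the epoxide ring. O1-H1 breaks, H1-O9 forms, and O1-O3 breaks. O3-C7 rises to a double bond, and C7-O9 and C5-C6 each drop to a single bond.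

One thing differs between the two reactions: the group on C7. It is isopropyl in one member and 4-chlorophenyl in the other. C7 keeps all its neighbours and stands next to O3 and O9.

The forecaster reasoned that a more electron-poor acyl group would make the peroxide oxygen more electrophilic. It reasoned that such a group would also stabilise the negative charge developing on the carboxyl oxygens. The forecaster judged the 4-chlorophenyl ring withdrawing relative to the isopropyl group. The forecaster expected the isopropyl member to have the higher barrier. The forecaster guessed a size for the gap as well.

Unless something else is named, an energy here is an electronic energy at ωB97M-V/def2-TZVP on geometries from B3LYP-D3(BJ)/def2-SVP in the gas phase, and a barrier is counted from the separated molecules. The blind forecast that the 4-chlorophenyl member would have the lower barrier holds: the barrier in electronic energy above the separated molecules at ωB97M-V/def2-TZVP//B3LYP-D3(BJ)/def2-SVP in the gas phase for the 4-chlorophenyl member, 22.6 kcal/mol, is lower than that for the isopropyl member, 24.4 kcal/mol. On the size of the gap, the blind forecast of 2.0 kcal/mol for the gap by which the 4-chlorophenyl member would lie below the other, both barriers taken in electronic energy above the separated molecules at ωB97M-V/def2-TZVP//B3LYP-D3(BJ)/def2-SVP in the gas phase, came out 0.2 kcal/mol too large, which counts as a hit. I take forward that the barrier in electronic energy above the separated molecules at ωB97M-V/def2-TZVP//B3LYP-D3(BJ)/def2-SVP in the gas phase of the isopropyl member lies 1.8 kcal/mol above that of the 4-chlorophenyl member.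

Now I open the two transition states. The charges are IAO charges and the bond orders are of Wiberg's kind, in the IAO basis, at B3LYP-D3(BJ)/def2-SVP. The transition state is early in both members.

I start with O1-O3. O3 is bonded to C7. The isopropyl member shows C5-O1 at 2.02 Å and C6-O1 at 2.10 Å and H1-O9 at 1.59 Å and O1-H1 at 1.02 Å and O1-O3 at 1.86 Å at the transition state of the isopropyl member. The 4-chlorophenyl member shows C5-O1 at 2.06 Å and C6-O1 at 2.10 Å and H1-O9 at 1.60 Å and O1-H1 at 1.01 Å and O1-O3 at 1.83 Å at the transition state of the 4-chlorophenyl member. Side by side, the two members are about the same in the C6-O1 distance, the H1-O9 distance, the O1-H1 distance, the O1-O3 distance, the charge on C5, the charge on C6, the charge on O1, the charge on H1, the charge on O3 and the charge on O9, all at the transition state. What remains is the bond from O1 to the methyl-bearing carbon: C5-O1 at the transition state of the 4-chlorophenyl member, 2.06 Å, is longer than that bond at the transition state of the isopropyl member, 2.02 Å.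

Next I weigh the peroxide bond against the hydrogen on O1, one member at a time. At the transition state of the isopropyl member, O1-H1 is less advanced than O1-O3. O1-O3 is further along than O1-H1 at the transition state of the 4-chlorophenyl member.

Then the two new bonds at the alkene. C6-O1 at the transition state of the isopropyl member, 2.10 Å, is longer than C5-O1, 2.02 Å. C5-O1 at the transition state of the 4-chlorophenyl member, 2.06 Å, is shorter than C6-O1, 2.10 Å.

The step ends in the epoxide and the acid, and the reaction energy in electronic energy between the separate, relaxed molecules of the two sides at ωB97M-V/def2-TZVP//B3LYP-D3(BJ)/def2-SVP in the gas phase for the isopropyl member, -52.8 kcal/mol, is higher than that for the 4-chlorophenyl member, -54.1 kcal/mol.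

I close with the barriers on the geometry's own footing: the barrier in electronic energy above the separated molecules at B3LYP-D3(BJ)/def2-SVP in the gas phase for the 4-chlorophenyl member, 11.8 kcal/mol, and that for the isopropyl member, 12.8 kcal/mol, are about the same.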